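Bonds to make in `O=C(C(F)(F)F)[C:6]#[N+:1][S-:9].CO[C@@H](C)[CH:2]=[O:7]>>CO[C@@H](C)[C@H:2]1[C:6](C(=O)C(F)(F)F)=[N:1][S:9][O:7]1`: C6-C2 and S9-O7 form. C6-N1 drops to a double bond and C2-O7 drops to a single bond. As drawn, from left to right, this step is a 1,3-dipolar cycloaddition of a nitrile sulfide to a carbonyl group. This way round is one of two ways in which these two partners could add; calculation alone does not settle which way such partners take in an experiment.

Now the partners, one at a time. `O=C(C(F)(F)F)[C:6]#[N+:1][S-:9]` is a three-atom chain: C6 is triple-bonded to N1, N1 is bonded to S9, and the formal charges are plus on N1 and minus on S9. Beyond the chain, C6 carries a trifluoroacetyl group, whose ketone carbon bears the trifluoromethyl group. The other partner, `CO[C@@H](C)[CH:2]=[O:7]`, is an aldehyde: C2 is double-bonded to O7, has one hydrogen, and is attached to a stereocentre carrying a methoxy group, a methyl group and a hydrogen. C6-C2 joins the carbon end of the chain to the aldehyde carbon, and S9-O7 joins the sulfur end to the aldehyde oxygen. The product, `CO[C@@H](C)[C@H:2]1[C:6](C(=O)C(F)(F)F)=[N:1][S:9][O:7]1`, is a five-membered ring of C2, C6, N1, S9 and O7, with no formal charges left. C2 in that ring has four different substituents, namely a hydrogen, O7, C6 and the methoxy-bearing carbon, and it is drawn with a defined configuration, giving two adjacent stereocentres in the product as drawn.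

As its zero a barrier has the separated molecules; every barrier here is an electronic energy at B3LYP-D3(BJ)/def2-SVP; nothing was optimised in a solvent model: the gas-phase geometries are kept, and the energy in such a model is computed on them as they are. This step has a barrier of 6.3 kcal/mol in the gas phase and one of 7.4 kcal/mol in a conductor-like polarizable continuum model of toluene; the shift with the change of medium is +1.1 kcal/mol. In the class as counted, 52 steps, the shift of the barrier has +1.9 kcal/mol as its median and +1.2 kcal/mol to +2.7 kcal/mol as the span of eight in ten; this step is not one of the counted; it lies below that span; the remark given above for this step is of the kind for which most steps were kept out of such counts. When a further step of the class is taken up, add 1.9 kcal/mol to the value in the gas phase, and the result estimates that step's barrier in the conductor-like model of toluene; the margin that goes with the estimate is 0.8 kcal/mol, the farthest that the span runs from its median; such a margin leaves the continuum model's own error aside. On the present step 6.3 kcal/mol plus 1.9 kcal/mol comes out at 8.2 kcal/mol, beside 7.4 kcal/mol computed in the conductor-like model of toluene; the two lie 0.8 kcal/mol apart, inside the margin; without the 1.9 kcal/mol of the rule the gap is 1.1 kcal/mol; a step past the span's end nearer the median may still be inside the margin, which goes by the longer side.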